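Compound P, `O=C(O)[C@H]1CNC[C@@H](CN/[N:9]=[CH:13]/[c:12]2[c:1](-[c:2]3[cH:3]ccc[c:6]3[Cl:4])[cH:8]c[s:10]2)C1`, has a thiophene ring joined by the single bond C1-C2 to a benzene ring that carries a chlorine. A chain leaves the thiophene at C12 through C13, which is doubly bonded to N9; N9 continues through an amine nitrogen and a methylene group to a ring carbon of a piperidine, and that piperidine also holds a carboxylic acid. Compound Q, `O=C(O)[C@H]1CCCN(CCN/N=[CH:14]/[c:22]2ccc[cH:18][c:20]2-[c:16]2[c:19]([Cl:15])cc(F)c[cH:21]2)C1`, has two benzene rings joined by the single bond C20-C16. Its chlorinated ring also carries a fluorine directly across from C16. Its chain leaves C22 and runs through a carbon doubly bonded to nitrogen, then an amine nitrogen and two methylene groups, to the nitrogen of a piperidine with a carboxylic acid on a ring carbon.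

The step, each time, is a rotation about the bond that joins two aromatic rings, through the plane. Both drawings pair a chlorinated benzene ring with a ring that holds the chain. The coordinates and energies were taken from OrbMol v2, a neural network potential. The difference at the axis lies in that chain-bearing ring: a thiophene with sulfur in compound P, a benzene in compound Q.

Start with the thiophene compound. Around C1-C2 of compound P, C8 bears a hydrogen, C12 bears an alkene or imine carbon, C3 bears a hydrogen and C6 bears a chlorine. Going through the plane brings C12 of compound P past C3 and C8 past C6. At the top the twist about C1-C2 of compound P comes to 6°; it is about 60° at the outset and about 60° at the finish. The torsion angle C12-C1-C2-C6 of compound P measures 172° at the top. At the outset C1-C2 of compound P is 1.48 Å, at the top 1.49 Å, at the finish 1.48 Å. The angle C1-C2-C6 of compound P reads 127° at the top, against 123° at the outset and 123° at the finish. Where C12 of compound P passes C3, the nearest approach is H13···H3 at 1.97 Å. On the edge where C8 of compound P faces C6, the closest contact at the top is H8···Cl4 at 2.35 Å. The group joined through C13-C12 of compound P turns as well. Now for the energy.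

Barriers start from the starting form, in gas-phase electronic energy. The passage takes a climb of 12.6 kcal/mol to the saddle point for compound P. Each barrier comes from one starting conformer only. The end of compound P lies at 0.0 kcal/mol against the start, which counts as level.

Turn to the second drawing, where both rings are benzene. Around C20-C16 of compound Q, C22 bears an alkene or imine carbon, C18 bears a hydrogen, C19 bears a chlorine and C21 bears a hydrogen. In the flat form of compound Q C22 lines up with C21, and C18 with C19. The twist about C20-C16 of compound Q moves from about 80° through 3° at the top to about 75°. At the top the torsion angle C22-C20-C16-C19 of compound Q comes to 176°. At the top C20-C16 of compound Q comes to 1.51 Å; it is 1.49 Å at the outset and 1.49 Å at the finish. The angle C20-C16-C19 of compound Q goes from 121° at the outset to 128° at the top and to 123° at the finish. Where C22 of compound Q passes C21, the nearest approach is H14···H21 at 1.93 Å. Where C18 of compound Q passes C19, H18···Cl15 closes to 2.22 Å at the top. The crossing costs a climb of 19.8 kcal/mol to the saddle point for compound Q. The end minus the start of compound Q comes to 0.4 kcal/mol, and the two count as level.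

The barrier of compound Q is 7.2 kcal/mol higher than that of compound P. Keep both drawings side by side when you read that gap. The molecules differ in more than the groups beside the axis. On the drawings, that covers the fluorine of compound Q and the piperidine, held through its nitrogen there and through a ring carbon in compound P. One way over the top was located in each molecule, and others may exist. Keep these terms in hand when you sketch the next analogue. The potential mimics ωB97M-V in def2-TZVPD.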